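`O=[C:5]1[CH2:2][C@@:3](c2ccccc2)(c2ccc(Br)cc2)[O:4]1`

Two aryl groups sit on C3, a plain phenyl ring and a para-bromophenyl ring, and C3 also carries the ring oxygen O4 and the methylene carbon C2: `O=[C:5]1[CH2:2][C@@:3](c2ccccc2)(c2ccc(Br)cc2)[O:4]1>>O=[C:5]=[O:4].Brc1ccc([C:3](c2ccccc2)=[CH2:2])cc1`. As drawn, from left to right, this step is a loss of carbon dioxide from a beta-lactone ([2+2] cycloreversion to an alkene).

On the left stands one molecule, `O=[C:5]1[CH2:2][C@@:3](c2ccccc2)(c2ccc(Br)cc2)[O:4]1`, built on a four-membered ring. That ring runs from C5 to C2, on to C3, on to O4 and back to C5. C5 is the carbonyl carbon: it has a double bond to an oxygen outside the ring, a single bond to O4 and a single bond to C2. C3 bears four different groups and is drawn as a stereocentre of one fixed hand.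

On the right stand two molecules. One is carbon dioxide, `O=[C:5]=[O:4]`, made up of C5, O4 and the carbonyl oxygen, with C5 double-bonded to both oxygens. The other is the alkene `[CH2:2]=[C:3](c1ccccc1)c1ccc(Br)cc1`, with C2 as its methylene end and C3 as the carbon that carries both aryl rings.

Two bonds break, C2-C5 and C3-O4, and they are opposite edges of the ring. C2-C3 rises to a double bond. O4-C5 rises to a double bond. No pair of atoms is joined on the right that was unjoined on the left. C3 has three partners in the alkene, and the alkene has no stereocentre.

All energies are electronic energies in the gas phase; one set of geometries, optimised at B3LYP-D3(BJ)/def2-SVP, serves both levels; each reaction energy is taken between the separate, relaxed molecules of the two sides. For this step the calculation gives a reaction energy of -12.1 kcal/mol at B3LYP-D3(BJ)/def2-SVP and of -18.1 kcal/mol at B3LYP-D3(BJ)/def2-TZVP, a shift of -6.0 kcal/mol. In this class, with 172 steps counted, the shift has its median at -6.0 kcal/mol; -6.7 kcal/mol to -5.1 kcal/mol holds eight of ten; this step is among those counted and lies inside that span. With a further step of this class in hand, take 6.0 kcal/mol off the value at B3LYP-D3(BJ)/def2-SVP, and the result estimates its reaction energy at B3LYP-D3(BJ)/def2-TZVP, with a margin of 0.9 kcal/mol, that span's farthest reach from its median; it is the shift's spread that the margin measures: how near either level comes to the true value is another matter. On this step -12.1 kcal/mol less 6.0 kcal/mol gives -18.1 kcal/mol, which is the value computed at B3LYP-D3(BJ)/def2-TZVP to the tenth.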